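The question: which bonds between the labelled atoms change in `O=[C:9]1[CH2:3]/[C:4](=C/c2ccncc2)[O:7]1>>O=[C:9]=[O:7].C(c1ccncc1)=[C:4]=[CH2:3]`, and what barrier does this step have?

The step drawn here, read from left to right, is a loss of carbon dioxide from a 4-alkylidene beta-lactone to an allene.

Two bonds have to break, C3-C9 and O7-C4, and no bond forms between atoms that stand apart in the reactant. Two existing bonds change their order instead: C3-C4 rises to a double bond, and C9-O7 rises to a double bond. The reactant is one neutral molecule with a four-membered ring, whose atoms run C9, C3, C4, O7 and back to C9. C9 is the carbonyl carbon of the lactone: it bears an exocyclic oxygen by a double bond and has single bonds to C3 and O7. C3 is a methylene carbon with two hydrogens, placed between C9 and C4. O7 is the ester oxygen, bonded to C9 and C4 and to nothing else. C4 is an alkene carbon: single bonds link it to C3 and O7, and a double bond links it to an unlabelled exocyclic carbon. That carbon bears one hydrogen and a pyridine ring, attached at the position opposite the ring nitrogen. The two bonds that break are opposite edges of the four-membered ring. The products are two neutral molecules. In carbon dioxide, C9 bears O7 and the carbonyl oxygen by double bonds. In the allene, C4 stands between two double bonds, one to C3 and one to the carbon bearing the pyridine ring.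

Barriers from the reactant at its lowest located minimum, in electronic energy, in the gas phase, on geometries optimised at B3LYP-D3(BJ)/def2-SVP.

-3.3 kcal/mol: by so much this step's barrier moves from B3LYP-D3(BJ)/def2-SVP, 49.3 kcal/mol, to B3LYP-D3(BJ)/def2-TZVP, 46.0 kcal/mol.

That move has a median of -3.7 kcal/mol in its class (39 steps computed alike) and runs from -4.1 kcal/mol to -3.1 kcal/mol in eight of ten: this step lies inside that span.

What to allow for on a next step of this class computed alike: 0.6 kcal/mol around the barrier at B3LYP-D3(BJ)/def2-SVP with the class's median added, as in eight of ten or more of these steps.

For this step too the sum came within the allowance: 45.6 kcal/mol, 0.4 kcal/mol from its barrier at B3LYP-D3(BJ)/def2-TZVP; without the median added the miss is 3.3 kcal/mol; this step is one of the 39 steps counted. With the geometries unchanged, a better level, ωB97M-V/def2-TZVP, gives this step a barrier of 53.6 kcal/mol.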